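In `[H]/[N:6]=[CH:8]/[C:2]1(C)C[CH:7]1C` the imine carbon C8 sits directly on C2, a ring carbon of a three-membered ring. C2 also bears a methyl group. Its ring neighbour C7 carries a methyl group too, and a methylene carbon closes the ring. The imine nitrogen N6 holds one hydrogen. The partner is `[H][H]`, and the product is `C[CH2:7]C/[C:2](C)=[CH:8]/[NH2:6]`.

Which bonds must change to get there? N6 takes Ha and C7 takes Hb, so N6-Ha forms and C7-Hb forms. Ha-Hb breaks, and the ring bond C7-C2 breaks. N6-C8 drops to a single bond, and C2-C8 rises to a double bond. The three-membered ring is gone in the product, and an amino group stands on a carbon-carbon double bond.

How are the reacting atoms arranged when all this happens in the same step? Going round from N6 through C8, C2, C7, Hb and Ha leads back to N6, and at the saddle point these atoms form a ring of six.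

How high is the saddle point, and what does the number depend on? The saddle point and the minima on both sides were optimised at B3LYP-D3(BJ)/def2-SVP. Every other level named below is a single point on those structures. On conventions: unless something else is named, an energy here is an electronic energy at B3LYP-D3(BJ)/def2-SVP in the gas phase, and a barrier is counted from the separated molecules.

What does the geometry's own level give? The calculation finds a barrier of 53.6 kcal/mol in electronic energy above the separated molecules at B3LYP-D3(BJ)/def2-SVP in the gas phase.

What remains when the same level is taken without its dispersion term? The result is a barrier of 58.3 kcal/mol in electronic energy above the separated molecules at B3LYP/def2-SVP//B3LYP-D3(BJ)/def2-SVP in the gas phase. As a difference, at B3LYP-D3(BJ)/def2-SVP, in electronic energy, the D3(BJ) dispersion term lowers the barrier, counted from the separated molecules, by 4.8 kcal/mol.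

What does the next level say of the same structures? Here the climb comes out as a barrier of 64.7 kcal/mol in electronic energy above the separated molecules at M06-2X/def2-TZVP//B3LYP-D3(BJ)/def2-SVP in the gas phase. In the comparison, set against B3LYP-D3(BJ)/def2-SVP, M06-2X/def2-TZVP//B3LYP-D3(BJ)/def2-SVP raises the barrier, counted from the separated molecules, by 11.1 kcal/mol, both in electronic energy in the gas phase.

And the remaining level? It yields a barrier of 63.1 kcal/mol in electronic energy above the separated molecules at ωB97M-V/def2-TZVP//B3LYP-D3(BJ)/def2-SVP in the gas phase. Set against B3LYP-D3(BJ)/def2-SVP, ωB97M-V/def2-TZVP//B3LYP-D3(BJ)/def2-SVP raises the barrier, counted from the separated molecules, by 9.6 kcal/mol, both in electronic energy in the gas phase.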